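Start with the groups that sit on and next to the reacting atoms in this reaction: `COC(=O)[C@@H:4](C)[C:3](=O)[CH:2]=[N+:8]=[N-:1]>>COC(=O)[C@@H:4](C)[CH:2]=[C:3]=O.[N:8]#[N:1]`. As drawn, from left to right, this step is a Wolff rearrangement.

What do you see on the left of the arrow? You see one molecule, a chain that ends in a diazo group. Read it from that end. N1 carries the formal minus charge, N8 carries the formal plus charge, and N8 is bonded to C2. C2 bears one hydrogen and is joined to C3. C3 is a ketone carbon, with its double bond to oxygen, C2 on one side and C4 on the other. And C4, what does it carry? It is the stereocentre of the molecule, with one hydrogen, a methyl group and a methyl ester group, and C3 as its fourth neighbour. You can see that the ketone carbon stands between the diazo carbon C2 and the branched carbon C4.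

Which bonds change? Go through the two sides label by label. Two bonds break: C2-N8 and C4-C3. One bond forms: C4-C2. C3-C2, a single bond on the left, rises to a double bond. N8-N1 is drawn double on the left and triple on the right. What stays untouched? The methyl group, the ester group and the hydrogen all remain on C4, the oxygen remains on C3, and the hydrogen remains on C2.

What is new on the right of the arrow? There are two molecules now, and neither carries a formal charge. One is a ketene: C2 now bears C4, and C3 now bears two double bonds, one to C2 and one to its oxygen. The other is dinitrogen, made of N8 and N1 alone.

Counted from the reactant at its lowest located minimum; in this class one molecule passes through the saddle point; all at B3LYP-D3(BJ)/def2-SVP, geometries and harmonic frequencies too, as an ideal gas at 298.15 K and 1 atm. The Gibbs free energy of activation is the electronic barrier plus the changes in zero-point energy and thermal enthalpy, plus the entropy term, which is minus the temperature times the change in entropy. 47.5 kcal/mol in electronic energy, 42.0 kcal/mol in free energy: a correction of -5.5 kcal/mol. By itself the entropy term is -2.4 kcal/mol: on one molecule's way to the saddle point, translation and nearly all rotation stay as they were. 104 reactions of the class are counted: their median correction is -4.9 kcal/mol, and four of five run from -5.6 kcal/mol to -3.6 kcal/mol; here it lies inside that range. Taking 4.9 kcal/mol off the electronic barrier of each of these reactions gave the one in free energy to within 1.3 kcal/mol in at least four cases in five: the margin to keep. What the median correction gives here, 42.6 kcal/mol, misses the computed 42.0 kcal/mol by 0.6 kcal/mol: inside the margin. On the same geometries the more reliable ωB97M-V/def2-TZVP gives this step an electronic barrier of 36.9 kcal/mol.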